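Let us start with what sits where in `C[CH2:5][C@H:6](O)[C@@H:8](N)[CH:1]=O`. C6 carries a hydroxyl group and the ethyl chain, whose methylene carbon is C5. C8, next door, carries the amino group and the aldehyde carbon C1. So the chain of reacting atoms runs C5, C6, C8, C1, and the two ends of that chain are not bonded in the reactant.

The products are `N/[CH:8]=[CH:6]/O` and `C[CH2:5][CH:1]=O`. Reading one side against the other, we see what has to happen. C6-C5 breaks. C8-C1 breaks. C5-C1 forms, so the ethyl group ends up on the aldehyde carbon. C6-C8 rises to a double bond, with the hydroxyl group at one end and the amino group at the other. The four reacting atoms close a ring of four atoms at the transition state.

What would one say with only this on the board? The forecaster pictured the ethyl group shifting across the chain through a small cyclic array. It reasoned that the migrating carbon would have to keep partial bonds to two carbons at once with little orbital help, so the forecaster expected a costly climb. On the sequence, the forecaster argued that the hydroxyl group on C6 should support the loosening of C6-C5, and that the carbonyl carbon should take up the departing ethyl carbon. The forecaster thought C8-C1 could let go only once C1 had gathered bonding from C5, so it expected that cleavage to come afterwards. From this the forecaster inferred a path that would run in two stages through a single saddle point. With so many bonds reorganising, it expected a transition state midway along the bond changes.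

Now we walk the path. Two conventions go on the board beforehand: the bond orders are of Wiberg's kind, in the IAO basis, and energies are given in electronic energy at B3LYP-D3(BJ)/def2-SVP in the gas phase, unless something else is named, and a barrier is counted from the minimum at the reactant end of the path.

We look at the top, and the thing to watch there is where C5 stands between its old partner and its new one, and what C8-C1 is doing meanwhile: at 50% of the stretch of the path in which the bonds change the electronic energy at B3LYP-D3(BJ)/def2-SVP in the gas phase is 76.7 kcal/mol above the minimum at the reactant end of the path, with C5-C1 at 1.95 Å (bond order 0.52), C6-C5 at 2.31 Å (0.27), C8-C1 at 1.63 Å (0.78). As for the place of the saddle point itself, the transition state comes at 51% of the stretch of the path in which the bonds change. The blind forecast that the transition state would be central holds: judged by how far the bond changes have come, the transition state is central.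

How high is that top? The path's own level yields a barrier of 76.7 kcal/mol in electronic energy above the minimum at the reactant end of the path at B3LYP-D3(BJ)/def2-SVP in the gas phase. A single-point energy on the same geometries comes out as a barrier of 81.0 kcal/mol in electronic energy above the minimum at the reactant end of the path at ωB97M-V/def2-TZVP//B3LYP-D3(BJ)/def2-SVP in the gas phase. On the height, then, the blind forecast of 58.0 kcal/mol for the barrier in electronic energy above the minimum at the reactant end of the path at B3LYP-D3(BJ)/def2-SVP in the gas phase lies 18.7 kcal/mol under the calculated value.

Past the saddle point, the bond to keep an eye on is the one between the amino-bearing carbon and the aldehyde carbon. On the product side of the top, at 74% of the stretch of the path in which the bonds change the electronic energy at B3LYP-D3(BJ)/def2-SVP in the gas phase is 55.0 kcal/mol above the minimum at the reactant end of the path, with C5-C1 at 1.67 Å (bond order 0.89), C6-C5 at 2.45 Å (0.02), C8-C1 at 1.85 Å (0.41).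

Which of the two cleavages comes when? The midpoints of the individual changes speak to that: C6-C5 reaches half of its change at 39% of the stretch of the path in which the bonds change, and C8-C1 reaches half of its change at 68% of that stretch. The blind forecast that C6-C5 would change before C8-C1 along the path holds: along the path C8-C1 lags behind C6-C5.

That leaves the overall shape of the path. The forecast that the path would run in two stages does not hold: the path runs in one stage.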